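How high is the barrier for the step drawn below, and how long are the two bonds to the moving hydrogen at the transition state?

Let us look first at what is drawn: `C1CCC[CH:7](N(c2cc3c(cc2Nc2scc(n2)-c2sccc2)[nH]c(=O)cn3)C)C1.[N:1]1([O:4])C(c2ccccc2C1=O)=O>>C1C[C:7](N(C)c2cc3c([nH]c(=O)cn3)cc2Nc2scc(n2)-c2cccs2)CCC1.O=C1[N:1]([OH:4])C(c2ccccc21)=O`. In the substrate, C7 is a ring carbon that carries H7 and the amine nitrogen. That nitrogen also bears a methyl group and the large fused aryl system. In the phthalimide oxyl, O4 has no hydrogen and is bonded to N1, which sits between two carbonyl groups. On the right, the former H7 sits on O4, so H7-O4 forms and C7-H7 breaks.

Read left to right, the step is a hydrogen atom transfer to the phthalimide N-oxyl radical.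

Let us begin with what somebody could reason out beforehand. The forecaster saw the structures, the bonds that change, the method and the questions, but no number. The forecaster reasoned that the electrophilic oxygen radical would remove H7 from C7 in a nearly linear arrangement. The forecaster expected the nitrogen lone pair to stabilise the new carbon radical. That should leave the carbon-hydrogen bond close in strength to the new oxygen-hydrogen bond, and the step should be roughly thermoneutral. The forecaster argued that polar effects should help, with an electron-poor oxyl meeting an electron-rich amine. Two costs were expected to push the barrier up: H7 would need to align with the nitrogen lone pair, and the partners should give up part of their contact to reach C7. The forecaster concluded on one figure for the barrier from these points.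

For the transition state, the forecaster reasoned that a roughly thermoneutral step should sit near the midpoint of the transfer. It expected both partial bonds to be strongly stretched, with C7-H7 slightly longer than H7-O4.

Numbers mean gas-phase electronic energy, measured from the two partners' complex. Both geometries and energies were taken from a neural network potential named OrbMol v2. The potential imitates ωB97M-V/def2-TZVPD. A small network trained on similar steps at the potential's target DFT level corrected the electronic energies.

This step has a 16.9 kcal/mol barrier, and the blind forecast of 13.0 kcal/mol for the barrier proved 3.9 kcal/mol too low. The energy of the step as a whole comes to a reaction energy of 5.4 kcal/mol, from one end of the path to the other, with the products together as one complex. At this level, and between these complexes, the step is more uphill than the forecaster's guess of roughly thermoneutral. The start is one located arrangement of the partners, in one conformer, which need not be the lowest.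

Now for the geometry. Inside the imide, the optimised structures show an N1-O4 distance of 1.25 Å at the path's reactant end, N1-O4 at 1.31 Å in the transition state and N1-O4 at 1.36 Å at the product end of the path. The bond that breaks has a C7-H7 length of 1.10 Å at the path's start. The calculation then shows C7-H7 of length 1.22 Å at the saddle point, and the guess of 1.29 Å for C7-H7 proved 0.07 Å too long. The bond that forms comes out with H7-O4 measuring 0.99 Å in the path's last minimum. The same bond has H7-O4 measuring 1.40 Å at the saddle point, and the forecast of 1.24 Å for H7-O4 ended up 0.16 Å too short. Zero-point energy is missing from the electronic energies, and a hydrogen moves in this step. The drawing leaves out a hydrogen bond from a hydrogen on nitrogen that stays on its atom to a carbonyl oxygen (two bonds from N1), present at the transition state and at the end.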